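In `C=C/[CH:9]=[N+:8](/C)[O-:6].FC(F)(F)[N:1]=[CH2:2]>>C=C[C@@H:9]1[N:8](C)[O:6][CH2:2][N:1]1C(F)(F)F` two new bonds have to be made, C9-N1 and O6-C2, and two drawn double bonds have to give way: C9-N8 drops to a single bond, and N1-C2 drops to a single bond. The molecule on the left, `C=C/[CH:9]=[N+:8](/C)[O-:6]`, is a nitrone. In it C9 is double-bonded to N8, N8 carries the formal positive charge and a methyl group, and O6, singly bonded to N8, carries the formal negative charge. C9 bears one hydrogen and a vinyl group, and the carbon-carbon double bond of that group stands next to C9. The second molecule, `FC(F)(F)[N:1]=[CH2:2]`, is an imine. Its C2 is a methylene end with two hydrogens, and its N1 carries a trifluoromethyl group. The product is `C=C[C@@H:9]1[N:8](C)[O:6][CH2:2][N:1]1C(F)(F)F`. The step drawn here, read from left to right, is a 1,3-dipolar cycloaddition of a nitrone to an imine.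

The three atoms C9, N8 and O6 form the unit of the nitrone that reacts, and the two atoms N1 and C2 form the unit of the imine that reacts. The carbon end of the nitrone, C9, is joined to the nitrogen of the imine, N1. The oxygen end, O6, is joined to the carbon of the imine, C2. The two ends of the nitrone unit therefore meet the two ends of the imine unit, and the formal charges on N8 and O6 are gone from the drawn product. N8-O6 is drawn as a single bond on both sides of the equation.

The product has a ring of five atoms, running C9, N8, O6, C2, N1 and back to C9. In it C9 is a drawn stereocentre that bears the vinyl group and one hydrogen, N8 keeps its methyl group, C2 keeps its two hydrogens, and N1 keeps its trifluoromethyl group. The vinyl double bond stands outside this ring and is drawn unchanged. At the saddle point the reacting atoms form a ring of five atoms, and the transition state is exo. How far a bond has come means the share that it has made of its change in Wiberg bond order between the path's two ends; energies are electronic, at B3LYP-D3(BJ)/def2-SVP, in the gas phase, counted from the complex of the two partners. The step has a barrier of 16.3 kcal/mol and a reaction energy of -8.3 kcal/mol. The saddle point has C9-N1 at 2.31 Å (bond order 0.25) and O6-C2 at 1.69 Å (bond order 0.62). On the mean the two forming bonds have come 45% of their way at the saddle point; the 39 steps of its class computed alike show a median of 44%, eight of ten between 39% and 47%: this step lies inside that span. Up to a reaction energy of -12.6 kcal/mol, their median, these steps make up the more downhill half, with saddle points at a median of 43%; the other half at 46%: in this class the bonds have come less far at the saddle points of the more downhill steps; this step is of the less downhill half. Beside two other classes computed alike, from the most downhill on, each with its median reaction energy and the median of how far the bonds have come at its saddle points: a 1,3-dipolar cycloaddition of a nitrile sulfide to an alkene, 662 steps: -34.8 kcal/mol, 27%; this step's class, 39 steps: -12.6 kcal/mol, 44%; a [1,5]-sigmatropic hydrogen shift, 528 steps: -3.2 kcal/mol, 49%. Eight of ten or more of the steps of this step's class keep within 5 points of its median; allow for as much on a next step of the class; less far the more downhill that next step is. At the more reliable ωB97M-V/def2-TZVP the median reaction energy for the 1,3-dipolar cycloaddition of a nitrile sulfide to an alkene would be about -45 kcal/mol in place of -34.8 kcal/mol.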